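`CC(=O)[CH:8]=[N+:1]=[N-:4].C[C:5](C=O)=[CH2:9]`

An acetyl group sits on C8 of the diazo compound `CC(=O)[CH:8]=[N+:1]=[N-:4]`, and C8 also carries one hydrogen; a methyl group and a formyl group both sit on C5 of the alkene `C[C:5](C=O)=[CH2:9]`, whose other alkene carbon, C9, is a methylene end with two hydrogens. The product drawn from these two molecules is `CC(=O)[C@H:8]1[N:1]=[N:4][C@:5](C)(C=O)[CH2:9]1`. The step drawn here, read from left to right, is a 1,3-dipolar cycloaddition of a diazo compound to an alkene.

In the diazo compound the chain runs from C8 through N1 to N4. C8 is drawn with a double bond to N1, and N1 with a double bond to N4; N1 carries a formal positive charge and N4 a formal negative charge. Neither nitrogen bears a substituent. In the alkene, C5 is drawn with a double bond to C9.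

Two new bonds are needed, and the labels say which. C8-C9 forms, joining the acetyl-bearing carbon to the methylene end. N4-C5 forms, joining the terminal nitrogen to the carbon with the methyl and formyl groups. C8-N1 drops to a single bond, and C9-C5 drops to a single bond. Between N1 and N4 both sides are drawn with a double bond. Every pair of atoms bonded in the two reactants remains bonded in the product, and the product as drawn has no formal charges.

The chain and the alkene unit are closed into one ring through C8, N1, N4, C5 and C9. In that ring C8 keeps the acetyl group and its hydrogen, with N1 and C9 as ring neighbours. C5 keeps the methyl and formyl groups, with N4 and C9 as ring neighbours, and C9 remains a methylene group between C8 and C5. Both C8 and C5 are drawn as stereocentres. The carbonyl carbon of the acetyl group is bonded directly to C8, and that of the formyl group directly to C5, so each new bond has a carbonyl group next to one of its two atoms. At the saddle point the reacting atoms C8, N1, N4, C5 and C9 form a ring of five atoms.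

Energies are electronic, at B3LYP-D3(BJ)/def2-SVP in the gas phase, counted from the complex of the two partners; how far a bond has come means the share made of its change in Wiberg bond order between the path's two ends. The barrier comes to 17.2 kcal/mol, the reaction energy to -18.4 kcal/mol. The saddle point in numbers: C8-C9 2.10 Å (bond order 0.44) and N4-C5 2.35 Å (bond order 0.25). There the two forming bonds have come 35% of their way on the mean; in its class, 657 steps computed alike, the median is 34% and eight of ten lie between 27% and 39%: this step lies inside that span. Of these steps the half with a reaction energy of -23.3 kcal/mol or under has its saddle points at a median of 32%, the other half at 37%: in this class the bonds have come less far at the saddle points of the more downhill steps; this step is of the less downhill half. Its class beside two others computed alike, in the order of their median reaction energies; each gives that median and the median of how far the bonds have come at the saddle points: 258 steps of the kind a 1,3-dipolar cycloaddition of an azomethine ylide to an alkene: -43.0 kcal/mol, 27%; this step's own class, 657 steps: -23.3 kcal/mol, 34%; 632 steps of the kind an electrocyclic ring opening of a cyclobutenone to a vinylketene: -1.5 kcal/mol, 59%. Within 7 points of the median of this step's class: there lie eight of ten or more of its steps, and so much a next step of the class has to allow for; less far the more downhill that next step is. For steps of this kind the more reliable ωB97M-V/def2-TZVP puts the reaction energy about 8 kcal/mol lower than B3LYP-D3(BJ)/def2-SVP does, which would make it about -26 kcal/mol for this step. At ωB97M-V/def2-TZVP the median reaction energy for this step's class would be about -31 kcal/mol in place of -23.3 kcal/mol. At ωB97M-V/def2-TZVP the median reaction energy for the 1,3-dipolar cycloaddition of an azomethine ylide to an alkene would be about -52 kcal/mol in place of -43.0 kcal/mol.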